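Two bonds have to be broken in `CC[C@@:2]1(c2ccc(Cl)cc2)[CH2:4][C:6](=O)[O:8]1>>CC[C:2](c1ccc(Cl)cc1)=[O:8].O=[C:6]=[CH2:4]`: C4-C2 breaks, and O8-C6 breaks. No bond has to be made between atoms that start apart.

The step drawn here, read from left to right, is a [2+2] cycloreversion of a beta-lactone to a ketene and a carbonyl compound.

What is the starting molecule? It is `CC[C@@:2]1(c2ccc(Cl)cc2)[CH2:4][C:6](=O)[O:8]1`, a single molecule built on a four-membered ring whose members are C2, C4, C6 and O8, joined in that sequence.

What sits on each ring atom? C2 is a quaternary carbon and the one stereocentre of the molecule. Beyond its ring bonds to C4 and O8 it carries an ethyl group and a chlorophenyl ring, with the chlorine on the ring position opposite the attachment to C2. C4 is a methylene group and carries two hydrogens. C6 is the carbonyl carbon of the lactone, with a double bond to an oxygen outside the ring and single bonds to C4 and O8. O8 is the ring oxygen, and it carries nothing beyond its single bonds to C2 and C6.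

How does the ring come apart? The two bonds that break share no atom, so the ring comes apart into two pieces of two ring atoms each: C2 with O8, and C4 with C6.

What is new on each side? C2-O8 rises to a double bond, and the ketone `CC[C:2](=[O:8])c1ccc(Cl)cc1` results, in which C2 has lost its stereocentre. C4-C6 rises to a double bond, and the ketene `[CH2:4]=[C:6]=O` results, in which C6 bears two double bonds, one to C4 and one to its oxygen.

What stays untouched? The ethyl group, the chlorophenyl ring and the two hydrogens on C4 keep all their bonds, and no hydrogen changes its place.

Counted from the reactant at its lowest located minimum; in this class one molecule passes through the saddle point; all at B3LYP-D3(BJ)/def2-SVP, geometries and harmonic frequencies too, as an ideal gas at 298.15 K and 1 atm.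

A Gibbs free energy of activation adds to the electronic barrier the changes in zero-point energy, thermal enthalpy and, times minus the temperature, entropy.

In electronic energy 47.8 kcal/mol, in free energy 44.8 kcal/mol: this reaction's correction comes to -3.0 kcal/mol.

The entropy term alone comes to -0.7 kcal/mol: a single molecule keeps its translation and nearly all its rotation on the way to the saddle point.

Four in five of 166 counted reactions of the class show a correction from -4.2 kcal/mol to -2.7 kcal/mol, median -3.4 kcal/mol; here it lies inside that range.

What to try on a further reaction of the class: take off 3.4 kcal/mol, allow a margin of 0.8 kcal/mol; at least four cases in five stayed inside that.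

What the median correction gives here, 44.4 kcal/mol, misses the computed 44.8 kcal/mol by 0.4 kcal/mol: inside the margin.

How often such an estimate holds was counted on some computed cases of the class; for further cases it may hold less often.

With the geometries unchanged, a better level, ωB97M-V/def2-TZVP, gives this step an electronic barrier of 54.8 kcal/mol.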